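What does the barrier of this step come to in two kinds of calculation, and what do I allow for on a next step of its class?

Start with the drawing, `C[N:4]=[CH2:5].C[O:8][CH2:1]C>>C[N:4]([CH2:5][O:8]C)[CH2:1]C`: a methyl group stands on N4, C5 is a bare methylene end, O8 bears a methyl group, and C1 is a methylene carbon bearing a methyl group. In this step, as in every member of its class, a carbon-nitrogen bond forms, a carbon-oxygen bond forms, a carbon-oxygen bond breaks and a carbon-nitrogen double bond becomes a single bond; the members are steps that start from two molecules, all from a public data set and recomputed here. Of a structure only the changing bonds, and which of them have an atom in common, decide on membership; 10 non-hydrogen atoms is the largest member's size.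

The imine `[CH2:5]=[N:4]C` is the methyl imine of formaldehyde, and its one double bond joins N4 to C5. The ether `C[CH2:1][O:8]C` is ethyl methyl ether, with O8 between a methyl group and the ethyl group, whose methylene carbon is C1. C1-O8 breaks, and this takes the ethyl group off the oxygen. C1-N4 forms, joining that ethyl group to the nitrogen. O8-C5 forms, joining the oxygen and its methyl group to the other end of the imine. C5-N4 drops to a single bond. At the saddle point the reacting atoms C1, N4, C5 and O8 form a ring of four atoms. The product `C[CH2:1][N:4](C)[CH2:5][O:8]C` is an amine and an ether at once: N4 now bears a methyl group, the ethyl group and C5, and C5 bears a methoxy group.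

Counted from the separated molecules: electronic energies, gas phase, geometries from B3LYP-D3(BJ)/def2-SVP throughout. This step's barrier reads 77.1 kcal/mol at M06-2X/def2-TZVP and 74.4 kcal/mol at ωB97M-V/def2-TZVP, a move by -2.7 kcal/mol. In its class, 70 steps computed alike, the same change comes to -2.6 kcal/mol in the median and to between -3.7 kcal/mol and -1.7 kcal/mol in eight of ten: this step lies inside that span. For a next step of this class computed alike: add the class's median to the barrier at M06-2X/def2-TZVP and allow for 1.1 kcal/mol: in eight of ten or more of these steps the sum lay that near the barrier at ωB97M-V/def2-TZVP. If nothing is added, this step's barrier at M06-2X/def2-TZVP is 2.7 kcal/mol off the one at ωB97M-V/def2-TZVP; once the median is added the distance is 0.1 kcal/mol (the sum: 74.5 kcal/mol): within the allowance. The 70 steps counted include this step.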